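`C[c:11]1[n:1][cH:9][cH:4][n:10][n:5]1.C[Se][CH:3]=[CH2:8]>>C[Se][C@@H:3]1[C@:11]2(C)[N:1]=[CH:9][C@@H:4]([N:10]=[N:5]2)[CH2:8]1`

`c1ccc(-[c:11]2[n:1][cH:9][cH:4][n:10][n:5]2)cc1.C[Se][CH:3]=[CH2:8]>>C[Se][C@@H:3]1[C@:11]2(c3ccccc3)[N:1]=[CH:9][C@@H:4]([N:10]=[N:5]2)[CH2:8]1`

Each of the two reactions drawn here, read from left to right, is a Diels-Alder reaction of an azine with an alkene or allene.

The one change between the methyl member and the phenyl member is the group on C11: a methyl group in the methyl member, and in the phenyl member a phenyl group, bound through one of its ring carbons. Each azine is a six-membered ring with three nitrogen atoms. Its atoms run C11, N1, C9, C4, N10, N5 in sequence, and N5 is bound back to C11. C9 and C4 each carry one hydrogen. The alkene partner is one molecule in both members: C3 carries a selenium atom, which bears a methyl group of its own, and C8 is the methylene end. In both members two bonds form, C11-C3 and C4-C8, and no bond is drawn as breaking. The alkene thereby spans C11 and C4, which stand opposite each other in the ring. C3-C8 drops to a single bond, as do C11-N5, N10-C4, C11-N1 and C9-C4; N5-N10 and N1-C9 each rise to a double bond. The varied group sits on an atom that gains a bond, and C3, the carbon with the selenium on it, becomes the neighbour of that atom. Each product is a bridged bicyclic compound with C11 and C4 as bridgeheads, linked by three two-atom bridges: N1-C9, N5-N10 and C3-C8. It keeps all three nitrogen atoms, and its C11 carries the methyl or phenyl group.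

The numbers compared are electronic energies at B3LYP-D3(BJ)/def2-SVP; both members' barriers are counted from the separated molecules; two barriers that lie 1.0 kcal/mol or less apart count as too close to call; both media are asked on one set of geometries, optimised in the gas phase.

The methyl member comes to a barrier of 17.5 kcal/mol in the gas phase, the phenyl member to one of 14.7 kcal/mol; the phenyl member's is the lower by 2.8 kcal/mol.

In a conductor-like polarizable continuum model of acetonitrile one finds a barrier of 17.9 kcal/mol for the methyl member and of 14.5 kcal/mol for the phenyl member; the gap is 3.4 kcal/mol, and the lower barrier is the phenyl member's.

From the gas phase to the conductor-like model of acetonitrile the methyl member's barrier moves by +0.4 kcal/mol and the phenyl member's by -0.2 kcal/mol; the gap, the phenyl member's barrier less the methyl member's, goes from -2.8 kcal/mol to -3.4 kcal/mol: a move of 0.6 kcal/mol.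

Over 406 counted pairs, made of 314 reactions of this class, 1.1 kcal/mol is the median size of a barrier's move and 0.7 kcal/mol that of a gap's; eight of ten gaps move by 1.4 kcal/mol or less; the order that is called in the gas phase, in 254 pairs, stands in the conductor-like model of acetonitrile in 192, is turned round in 5 and is too close to call in 57; this pair is among those counted.

As for a further pair of this class, what the gap is in the gas phase serves as the estimate in the conductor-like model of acetonitrile, and 1.4 kcal/mol is what eight of ten keep within; the barriers themselves move somewhat further: 1.1 kcal/mol in the median against 0.7 kcal/mol, less than twice as far; what is counted is how the change of medium carries through a pair, not the error of the continuum model.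

This pair's gap moves by 0.6 kcal/mol, within the 1.4 kcal/mol that eight of ten keep; the order of the two holds, with the phenyl member the lower in the gas phase as in the conductor-like model of acetonitrile.

How often such an estimate holds was counted on some computed cases of the class; for further cases it may hold less often.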